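Look at the lactone `C[Si](C)(C)C[C@@H:9]1[CH2:3][O:7][C:4]1=O` and read the groups off it. C9 bears one hydrogen and a trimethylsilylmethyl group, with a methylene between the silicon and C9. Its ring neighbour C3 is a plain methylene with two hydrogens. C3 is bonded to O7, the ring oxygen, O7 is bonded to C4, the carbonyl carbon, and C4 is bonded back to C9. What does that make? A lactone with a four-membered ring, and C9 is its one stereocentre.

Now the reaction as drawn: `C[Si](C)(C)C[C@@H:9]1[CH2:3][O:7][C:4]1=O>>C[Si](C)(C)C[CH:9]=[C:4]=O.[CH2:3]=[O:7]`. What stands on the right? Two molecules: a ketene that keeps the silicon side chain, `C[Si](C)(C)CC=C=O`, and formaldehyde, `C=O`. So one molecule goes in and two come out.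

Which bonds have to go? Walk round the ring and sort its atoms by where they end up. C9 and C4 belong to the ketene, and C3 and O7 belong to formaldehyde. The ring is therefore cut across two opposite sides: C9-C3 breaks and O7-C4 breaks. What happens to the two remaining sides? C9-C4 rises to a double bond, and C3-O7 rises to a double bond. C4 then has double bonds to C9 and to its carbonyl oxygen, which is the ketene unit. C3 keeps both its hydrogens, and C9 keeps its hydrogen and its side chain. No bond at the silicon changes as drawn.

How high is the barrier to this split, and where do you read it?

No structure was relaxed in a solvent: each number there rests on single points at the gas-phase geometries and is set against the gas phase; energies are electronic, at B3LYP-D3(BJ)/def2-SVP, the barrier counted from the minimum at the reactant end of the path; 0.5 kcal/mol or less counts as about the same. The calculation gives this split of the ring a barrier of 56.1 kcal/mol in the gas phase. With the conductor-like model, acetonitrile raises the barrier by 0.3 kcal/mol; toluene raises it by 0.2 kcal/mol: both count as about the same as in the gas phase. With SMD, acetonitrile raises the barrier by 0.7 kcal/mol; toluene raises it by 0.4 kcal/mol: the second counts as about the same as in the gas phase. For each solvent the two continuum models, the conductor-like one and SMD, give barriers within 0.5 kcal/mol of each other. The charges are IAO charges. The labelled atoms are C9, C3, O7 and C4, the atoms of the lactone ring as drawn: C9-C3 and O7-C4 break, while C9-C4 and C3-O7 each rise to a double bond. Signs aside, the labelled atoms bear about as much charge at the transition state as at the reactant end of the path. Take 100 steps computed alike whose labelled atoms bear about as much charge, signs aside, at the transition state: acetonitrile in the conductor-like model lowers the barrier in 54 of them, leaves it about the same in 33 and raises it in 13; this step is among the 33 with about the same barrier; in SMD acetonitrile raises this step's barrier.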